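Cyclopropyl member: `C1C[C:5]([CH3:3])=[C:9]([C:6](C2CC2)=[O:7])C1>>C1C[C:5](=[CH2:3])/[C:9](=[C:6](/C2CC2)[OH:7])C1`

Cyano member: `N#C[C:6]([C:9]1=[C:5]([CH3:3])CCC1)=[O:7]>>N#C/[C:6](=[C:9]1\CCC[C:5]1=[CH2:3])[OH:7]`

The two reactions drawn here belong to one class: read from left to right, each is a [1,5] sigmatropic shift of hydrogen from a methyl group, cis to the carbonyl group, to the oxygen of an enone or enal, giving a dienol.

Same in both: a five-membered carbon ring holding one double bond. That double bond is C5-C9. C5 carries the methyl carbon C3, and C9 carries the carbonyl carbon C6, whose oxygen is O7. The hydrogen H3 starts on C3 and ends on O7: H3-C3 breaks and H3-O7 forms. Along the chain between those two atoms, C3-C5 rises to a double bond, C5-C9 drops to a single bond, C9-C6 rises to a double bond, and C6-O7 drops to a single bond.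

The one change between the reactions is the group on C6: a cyclopropyl group in the cyclopropyl member, a cyano group in the cyano member, each joined to C6 through a carbon atom. As drawn, C6 neither makes nor breaks a bond to any atom; its bonds to C9 and O7 change order, and it stands next to O7, the atom that takes up H3. The group itself stays intact in both reactions. The products are dienols: C3 is a methylene end on C5, and C6, now doubly bonded to the ring carbon C9, holds the hydroxy group and the varied group.

The kind of energy and the level stay the same throughout: electronic energy, at B3LYP-D3(BJ)/def2-SVP; for either member a barrier is the height above the reactant at its lowest located minimum; no structure is optimised anew in the solvent model: the geometries are the gas-phase ones; which barrier is the lower is said only for gaps over 1.0 kcal/mol. The barriers in the gas phase are 29.6 kcal/mol for the cyclopropyl member and 28.1 kcal/mol for the cyano member, a gap of 1.5 kcal/mol with the cyano member as the lower. The cyclopropyl member comes to a barrier of 30.2 kcal/mol in a conductor-like polarizable continuum model of toluene, the cyano member to one of 28.3 kcal/mol; between the two lies a gap of 1.9 kcal/mol, the cyano member being the lower. The cyclopropyl member's barrier moves by +0.6 kcal/mol from the gas phase to the conductor-like model of toluene, the cyano member's by +0.2 kcal/mol; the cyano member's barrier less the cyclopropyl member's makes a gap of -1.5 kcal/mol before the change and of -1.9 kcal/mol after, a move of 0.4 kcal/mol. For the 199 pairs counted in this class, which 138 reactions make up, by size, the median move is 0.6 kcal/mol for a barrier and 0.1 kcal/mol for a gap, and eight gaps of ten move by 0.3 kcal/mol or less; of the 77 pairs with a called gap in the gas phase the order is the same in the conductor-like model of toluene for 69, the other way round for none and too close to call for 8; this pair is among those counted. For a further pair of this class, the gap in the gas phase stands for the gap in the conductor-like model of toluene, give or take 0.3 kcal/mol in eight cases of ten; against a gap's 0.1 kcal/mol, a barrier's own median move is 0.6 kcal/mol: twice as much or more; these numbers leave aside how near the continuum model comes to the truth. This pair's gap moves by 0.4 kcal/mol, beyond the allowance of 0.3 kcal/mol; the cyano member has the lower barrier in the gas phase and in the conductor-like model of toluene alike: the order holds.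

How often such an estimate holds was counted on some computed cases of the class; for further cases it may hold less often.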